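Which bonds change in the step `N/[N:3]=[C:7]1\N[CH:2]1[CH:9]=O>>N[N:3]([CH:9]=O)[C:7]1=[CH:2]N1`, and what stands at its reacting atoms? As drawn, a formyl group sits on C2, a ring carbon, and an amino group sits on N3, the nitrogen double-bonded to C7. What changes in this step is this: a carbon-nitrogen bond forms, a carbon-carbon bond breaks, a carbon-carbon single bond becomes a double bond and a carbon-nitrogen double bond becomes a single bond; the class of this step holds steps that start from one molecule, taken from a public data set and computed anew, that share one pattern of such changes with it. For the class it counts which bonds change and which of them share an atom, nothing else in the molecule; no member has more than 10 non-hydrogen atoms.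

The reactant is a three-membered ring of C2, C7 and an unlabelled nitrogen that bears one hydrogen. C7 carries N3 outside this ring, and C2 carries one hydrogen beside C9, the formyl carbon, which bears the carbonyl oxygen and a hydrogen of its own. In the reactant, N3 has two neighbours, C7 and the amino nitrogen. The formyl group changes its point of attachment from ring carbon C2 to N3: C2-C9 breaks and C9-N3 forms in the same step. C2-C7 rises to a double bond, and C7-N3 drops to a single bond. At the saddle point C2, C7, N3 and C9 form a ring of four atoms. New in the product are the double bond inside the three-membered ring, with one hydrogen as the sole substituent on C2, and a nitrogen N3 that bears the formyl group, the amino group and C7.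

Measured from the minimum at the reactant end of the path, the two barriers share one level, B3LYP-D3(BJ)/def2-SVP in the gas phase, which also gave geometries and harmonic frequencies; in this class one molecule passes through the saddle point. Vibrations keep half a quantum each even at absolute zero: the zero-point energy; its change on the way to the saddle point goes into the barrier. In electronic energy the barrier is 72.6 kcal/mol, with zero-point energy 70.6 kcal/mol: this step's correction comes to -2.0 kcal/mol. In the 281 steps counted for this class the median correction is -2.1 kcal/mol, four in five from -3.2 kcal/mol to -1.4 kcal/mol; this step's correction lies inside that range. With only the electronic barrier of a further step in hand: take off 2.1 kcal/mol, keep 1.1 kcal/mol as margin; at least four of five counted steps lay inside. What the median correction gives here, 70.5 kcal/mol, misses the computed 70.6 kcal/mol by 0.1 kcal/mol: inside the margin.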